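Every bond stays in place across this step, and the molecule you draw at the start is the molecule you draw at the end. Here it is: `COC1=C(N)C(=[O:5])[c:4]2c(cc[n:2][c:8]2-[c:10]2[c:3]([NH2:7])ccc[cH:6]2)C1=O`. Start on the left of the drawing, with a quinone ring that carries a methoxy group and an amino group on its far edge. That ring is fused to a pyridine ring, and the pyridine ring holds N2 and C8. From C8, the single bond C8-C10 runs out to a benzene ring, and this bond is the moving part.

What happens here is a turn around the bond that joins two aromatic rings, by way of the flat form.

Where do the numbers in this walk come from?

Both energies and geometries were taken from the neural network potential OrbMol v2.

Now look at the atoms that flank the bond. Which ones are they? Next to the axis, C3 bears an amino group, C6 bears a hydrogen, C4 belongs to a fused ring and N2 is bare. Two further details deserve your attention. The carbon bonded to C4 carries O5 as a carbonyl oxygen, and N7 of the amino group carries H7.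

The drawing leaves several questions open for you. Which atoms face each other when the rings pass through the plane? How far do the rings unwind on the way? Which contacts appear at the top? What is the barrier?

Take them in turn. In the flat form C4 lines up with C6, and N2 with C3. At the top the twist of one ring against the other comes to 18°; it is about 50° at the outset and about 50° at the finish. The torsion C4-C8-C10-C3 is 157° at the top. Does the axis itself respond? C8-C10 passes from 1.48 Å through 1.49 Å at the top to 1.48 Å.

Next, turn to the contacts, one edge at a time. At the top, where C4 meets C6, O5···H6 is down to 1.95 Å. On the edge where N2 faces C3, the closest contact at the top is N2···H7 at 1.92 Å. Does anything else move? C3-N7 turns as well on the way.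

Now for the energies, and for the scale you read them on.

Values are gas-phase electronic energy, measured from the starting minimum.

The passage through the plane costs an 11.3 kcal/mol barrier.

A single starting conformer lies behind the barrier.

And how does the finish compare with the start? The end lies at 0.4 kcal/mol against the start, which counts as level.

The potential stands in for ωB97M-V in def2-TZVPD.

Did this walk cover every way through the plane?

A second flat form, C4 beside C3, was left out.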